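In `CC(=O)[CH:3]=[N+:2]=[N-:1]` the carbon C3 carries an acetyl group and a hydrogen and is joined to N2, which in turn is joined to the terminal nitrogen N1. In `[CH2:8]=[C:4](C)CC` the carbon C4 carries a methyl and an ethyl group, whereas C8 is a plain methylene end. The product `CC[C@:4]1(C)[CH2:8][N:1]=[N:2][C@@H:3]1C(C)=O` is a ring of five atoms, closed by the new bonds C3-C4 and N1-C8. As drawn, C4-C8 and C3-N2 each drop to a single bond, and C4 ends up bonded to four carbon atoms.

From these structures the forecaster reasoned that two sigma bonds would be bought with two pi bonds, so that the reaction energy should be strongly negative. It expected this release to be tempered by the loss of conjugation between the acetyl group and the diazo unit, and by the cost of building the ring with its quaternary carbon. For the barrier, the forecaster argued that an alkene bearing only alkyl groups should react sluggishly with an acyl diazo compound. It thought that joining C3 to the fully substituted C4 would add to the cost, and that the s-trans arrangement would add a small increment, so that the barrier should lie above what activated partners would show.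

A word on convention comes before any energy: barriers are counted from the separated molecules; unless something else is named they are given in electronic energy, in the gas phase, at ωB97M-V/def2-TZVP//B3LYP-D3(BJ)/def2-SVP. For this saddle point, in which the reacting atoms form a ring of five atoms, the calculation finds a barrier of 22.0 kcal/mol in electronic energy above the separated molecules at ωB97M-V/def2-TZVP//B3LYP-D3(BJ)/def2-SVP in the gas phase. Concerning the height of the barrier, the blind forecast of 21.0 kcal/mol for the barrier in electronic energy above the separated molecules at ωB97M-V/def2-TZVP//B3LYP-D3(BJ)/def2-SVP in the gas phase was 1.0 kcal/mol too low, which counts as a hit. The product side comes out with a -30.4 kcal/mol reaction energy in electronic energy between the separate, relaxed molecules of the two sides at ωB97M-V/def2-TZVP//B3LYP-D3(BJ)/def2-SVP in the gas phase. The blind forecast of -30.0 kcal/mol for the reaction energy in electronic energy between the separate, relaxed molecules of the two sides at ωB97M-V/def2-TZVP//B3LYP-D3(BJ)/def2-SVP in the gas phase was 0.4 kcal/mol too high, which counts as a hit.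

The same saddle point can be quoted otherwise: keeping the structures of the saddle point and of the minima on both sides as B3LYP-D3(BJ)/def2-SVP gave them, the barrier in electronic energy above the separated molecules in the gas phase is 17.5 kcal/mol at B3LYP-D3(BJ)/def2-SVP, 20.8 kcal/mol at M06-2X/6-311+G(d,p), 24.0 kcal/mol at M06-2X/def2-TZVP, 17.1 kcal/mol at PBE0-D3(BJ)/def2-SVP and 22.0 kcal/mol at ωB97M-V/def2-TZVP. Against the level of the geometry itself, in electronic energy in the gas phase, the change from B3LYP-D3(BJ)/def2-SVP to M06-2X/6-311+G(d,p)//B3LYP-D3(BJ)/def2-SVP raises the barrier, counted from the separated molecules, by 3.3 kcal/mol. With the other basis set, in electronic energy in the gas phase, the change from B3LYP-D3(BJ)/def2-SVP to M06-2X/def2-TZVP//B3LYP-D3(BJ)/def2-SVP raises the barrier, counted from the separated molecules, by 6.5 kcal/mol. For the remaining functional, in electronic energy in the gas phase, the change from B3LYP-D3(BJ)/def2-SVP to PBE0-D3(BJ)/def2-SVP//B3LYP-D3(BJ)/def2-SVP moves the barrier, counted from the separated molecules, by 0.4 kcal/mol, which counts as about the same. The medium is varied next: going from the gas phase to a conductor-like polarizable continuum model of acetonitrile at B3LYP-D3(BJ)/def2-SVP, in electronic energy, raises the barrier, counted from the separated molecules, by 1.5 kcal/mol. With the second treatment of that solvent, going from the gas phase to the SMD (solvation model based on density) continuum model of acetonitrile at B3LYP-D3(BJ)/def2-SVP, in electronic energy, raises the barrier, counted from the separated molecules, by 1.2 kcal/mol. Finally, going from the gas phase to a conductor-like polarizable continuum model of toluene at B3LYP-D3(BJ)/def2-SVP, in electronic energy, moves the barrier, counted from the separated molecules, by 0.8 kcal/mol, which counts as about the same.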